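I start with what is drawn. The first partner is `CO[B:4](OC)[CH2:6][CH:7]=[CH2:1]`. Boron B4 carries two methoxy groups and the methylene carbon C6. C6 is joined to C7, and C7 is doubly bonded to the terminal carbon C1. The second partner is `[CH2:8]=[O:5]`, a carbonyl group with only hydrogens on C8. The product is `CO[B:4](OC)[O:5][CH2:8][CH2:1][CH:7]=[CH2:6]`.

Now I list the bonds. C1-C8 forms. B4-O5 forms. C6-B4 breaks. C7-C6 rises to a double bond. C1-C7 drops to a single bond. O5-C8 drops to a single bond. The reacting atoms B4, O5, C8, C1, C7 and C6 close a ring of six atoms at the transition state, and its shape is a chair.

What would one expect from the structures alone? The forecaster reasoned that boron serves as an internal acid for the carbonyl oxygen. It reasoned that O5 would have to reach B4 before C8 could take the attack of C1, so B4-O5 should change before C1-C8. The forecaster thought that the unhindered aldehyde would keep the barrier down, while the methoxy groups should blunt the boron and push the barrier up. The forecaster pictured a single event in which all the bonds would change in one stage. It reasoned that bond making would be about midway at the top, so the transition state should be central.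

I fix my terms before I walk the path. For everything that comes, by bond order is meant the Wiberg bond order in the IAO basis. For the energies, the level is B3LYP-D3(BJ)/def2-SVP in the gas phase and the energies are given in electronic energy, unless something else is named; a barrier is counted from the complex of the two partners.

How high is the top? At the saddle point I find a 6.5 kcal/mol barrier in electronic energy above the complex of the two partners at B3LYP-D3(BJ)/def2-SVP in the gas phase. Beside it stands an 8.8 kcal/mol barrier in electronic energy above the complex of the two partners at ωB97M-V/def2-TZVP//B3LYP-D3(BJ)/def2-SVP in the gas phase. On the height, the blind forecast of 12.0 kcal/mol for the barrier in electronic energy above the complex of the two partners at B3LYP-D3(BJ)/def2-SVP in the gas phase lies 5.5 kcal/mol over the calculated value.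

Where on the path does that top sit? The transition state comes at 38% of the stretch of the path in which the bonds change. As to its position, the blind forecast that the transition state would be central does not hold: judged by how far the bond changes have come, the transition state is early.

I move on past the saddle point and look at the three bonds that are made or lost. In the calculation, 49% into the stretch of the path in which the bonds change, the electronic energy at B3LYP-D3(BJ)/def2-SVP in the gas phase stands at 5.5 kcal/mol above the complex of the two partners; C1-C8 is 2.20 Å long (bond order 0.39), B4-O5 is 1.57 Å long (0.67), C6-B4 is 1.75 Å long (0.65).

Next I go to the product end. What I want to see there is the old link from boron to carbon and the two new links. At that end, 99% into that stretch the energy stands at -28.1 kcal/mol; C1-C8 is 1.55 Å long (bond order 0.97), B4-O5 is 1.38 Å long (1.06), C6-B4 is 2.41 Å long (0.10).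

Now the sequence. For the two bonds at boron, along the path B4-O5 changes before C6-B4. For the boron-oxygen and the new carbon-carbon bond, the blind forecast that B4-O5 would change before C1-C8 along the path has the numbers leaning its way: they put B4-O5 ahead, though not by enough on every measure for a firm call.

One question is left: how many stages does the path have? The forecast that the path would run in one stage holds: along the path the bonds change in one stage.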